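Here is the step: `CC[CH2:1]/[C:5](F)=[CH:8]\[CH:3]=[CH:11]/[CH:4]=[CH2:2]>>CC/[CH:1]=[C:5](F)/[CH:8]=[CH:3]\[CH:11]=[CH:4]/[CH3:2]`. The forecaster thought of the hydrogen before anything else. It reasoned that H1 would leave C1 and land on C2, the methylene end of the triene. As drawn, from left to right, this step is a [1,7]-sigmatropic hydrogen shift.

I read the drawing next. C1 is a saturated carbon. It carries the ethyl group and two hydrogens, H1 among them. C5 bears the fluorine. From C1 the chain runs through C5, C8, C3, C11 and C4 to C2. I count seven carbons. H1-C1 breaks and H1-C2 forms. C1-C5, C8-C3 and C11-C4 each rise to a double bond. C5-C8, C3-C11 and C4-C2 each drop to a single bond. So the three double bonds of the chain move one position along.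

Back to the forecaster. The forecaster pictured the chain coiling into a helix so that C1 and C2 could approach each other. It reasoned that the ethyl group and the fluorine should favour the new C1-C5 double bond. That should make the step slightly exothermic and, the forecaster mistakenly reasoned, pull the transition state a little toward the product; by the Hammond postulate, a more stable product shifts it toward the reactant. The forecaster judged the electronic change of this hydrogen transfer to be symmetric at heart. The hydrogen should therefore sit close to midway between C1 and C2, and the transition state should be central. It expected H1-C1 to be somewhat shorter than H1-C2 at that point. The forecaster argued that the helix should cost energy and that conjugation should partly break. The fluorine and the alkyl group should lower the barrier a little against the bare parent.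

Now the calculation. I need energies, so I fix the terms. The level is B3LYP-D3(BJ)/def2-TZVP//B3LYP-D3(BJ)/def2-SVP in the gas phase and the energies are given in enthalpy, unless something else is named; a barrier is counted from the reactant at its lowest located minimum. Across the step comes a reaction energy in enthalpy between the separate, relaxed molecules of the two sides at B3LYP-D3(BJ)/def2-TZVP//B3LYP-D3(BJ)/def2-SVP in the gas phase that comes to 0.2 kcal/mol. The climb comes out as a 21.2 kcal/mol barrier in enthalpy above the reactant at its lowest located minimum at B3LYP-D3(BJ)/def2-TZVP//B3LYP-D3(BJ)/def2-SVP in the gas phase. The blind forecast of 21.0 kcal/mol for the barrier in enthalpy above the reactant at its lowest located minimum at B3LYP-D3(BJ)/def2-TZVP//B3LYP-D3(BJ)/def2-SVP in the gas phase was 0.2 kcal/mol too low, which counts as a hit.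

Next I take the saddle point itself. It has a single imaginary frequency of 1497i cm-1. The path has a single stage. H1-C1 makes up 50% of the stretching of the two forming and breaking bonds in the imaginary mode, and H1-C2 makes up 50% of the stretching of the two forming and breaking bonds in the imaginary mode.

Where does the hydrogen stand? I start from H1-C1 at 1.11 Å at the reactant end of the path. The optimised structure has H1-C1 at 1.37 Å at the transition state. The forecast of 1.38 Å for H1-C1 was 0.01 Å too long, which counts as a hit. On the other side stands H1-C2 at 1.38 Å. The forecast of 1.42 Å for H1-C2 was 0.04 Å too long, which counts as a hit. H1-C2 at the transition state, 1.38 Å, and H1-C1, 1.37 Å, are about the same. The product carries H1-C2 at 1.11 Å at the product end of the path.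

Lengths are done, and I turn to the electrons. Bond orders are Wiberg bond orders in the IAO basis and charges are IAO charges, at B3LYP-D3(BJ)/def2-SVP. How far have the two bonds to H1 come? The saddle point has an H1-C1 bond order of 0.45 at the transition state and an H1-C2 bond order of 0.45. H1-C1 stands at 51% of its change in bond order, and H1-C2 stands at 48% of its change in bond order.

I check the chain as well. Its first three bonds show a C1-C5 bond order of 1.30, a C5-C8 bond order of 1.41 and a C8-C3 bond order of 1.41. The other three show a C3-C11 bond order of 1.42, a C11-C4 bond order of 1.44 and a C4-C2 bond order of 1.38.

Charges come next, each atom at both points. The migrating atom shows 0.13 e on H1 at the reactant end of the path and 0.15 e on H1 at the transition state. The carbon it leaves shows -0.25 e on C1 at the reactant end of the path and -0.21 e on C1 at the transition state. The carbon it reaches shows -0.28 e on C2 at the reactant end of the path and -0.34 e on C2 at the transition state.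

One question remains: the look of the transition state. At the transition state, H1-C1 and H1-C2 are about equally far along. On average the two forming and breaking bonds stand at 49% of their change in bond order at the transition state, and the calculation adds a synchronicity of 0.96 at the transition state. The blind forecast that the transition state would be central holds: the saddle point is central.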